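In `CC(=O)OCC[C:9]#[CH:2].C[S:3][OH:5]>>CC(=O)OCC[C:9](=[CH2:2])[S@:3](C)=[O:5]`, two bonds have to form, C2-H5 and C9-S3, and one has to break, O5-H5. Five atoms carry the change: C2, C9, S3, O5 and H5. The alkyne `[CH:2]#[C:9]CCOC(C)=O` ends in C2, the terminal carbon with one hydrogen, and C9, which is joined through two methylene carbons to the oxygen of the acetate ester group. That ester end appears unchanged on both sides of the arrow. The other molecule, `C[S:3][OH:5]`, has S3 bound to a methyl group and to O5, and O5 holds H5. In `[CH2:2]=[C:9](CCOC(C)=O)[S@:3](C)=[O:5]`, C2 carries two hydrogens, one of them the former H5, and C9 carries S3. O5 stays attached to S3 in the drawing, and S3 now has three neighbours and a drawn configuration. So H5 has to leave O5 for C2, and S3 has to end up on C9. C2-C9, drawn triple in the alkyne, is drawn double in the product, and S3-O5 goes from single to double.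

The step drawn here, read from left to right, is a syn addition of a sulfenic acid to an alkyne over five centres, giving the vinyl sulfoxide.

A drawing shows the two ends alone, and each claim about the way between waits for a number from the calculation.

Unless the sentence names something else, read every energy as electronic energy at B3LYP-D3(BJ)/def2-SVP in the gas phase and every barrier as measured from the complex of the two partners. Bond orders are Wiberg bond orders in the IAO basis.

Take H5, with O5 on one side and C2 on the other, and take S3 with C9. What do the three changing bonds look like on the climb? At 50% of the stretch of the path in which the bonds change, the electronic energy at B3LYP-D3(BJ)/def2-SVP in the gas phase is 16.8 kcal/mol above the complex of the two partners, with C2-H5 at 1.57 Å (bond order 0.25), C9-S3 at 2.40 Å (0.31), O5-H5 at 1.07 Å (0.62).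

Where does the transition state lie? 55% of the stretch of the path in which the bonds change lies before the transition state. Judged by how far the bond changes have come at the transition state, 40% on average (under 40% early, over 60% late), the transition state is central; the per cent of the stretch says where it lies on the way, which is another measure.

How high does it stand? The calculation gives a barrier of 17.3 kcal/mol at B3LYP-D3(BJ)/def2-SVP in the gas phase, in electronic energy, above the complex of the two partners. Beside it stands a barrier of 19.7 kcal/mol at ωB97M-V/def2-TZVP//B3LYP-D3(BJ)/def2-SVP in the gas phase, in electronic energy, above the complex of the two partners.

Now the bonds one at a time, with no trust in a single snapshot. Where does C2-H5 pass the middle of its change? C2-H5 reaches half of its change at 58% of the stretch of the path in which the bonds change. And O5-H5? O5-H5 reaches half of its change at 58% of that stretch. And C9-S3? C9-S3 reaches half of its change at 57% of that stretch.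

Do the two bonds to H5 really move as a pair, or does one run ahead of the other? Along the path O5-H5 and C2-H5 change together. And at the transition state itself, is either of the two further on? O5-H5 and C2-H5 are about equally far along at the transition state.

Past the transition state, the same three bonds deserve a second look. Does O5 keep any hold on H5, and what has become of C9-S3? At 99% of the stretch of the path in which the bonds change, the electronic energy at B3LYP-D3(BJ)/def2-SVP in the gas phase is 9.1 kcal/mol below the complex of the two partners, with C2-H5 at 1.10 Å (bond order 0.89), C9-S3 at 2.00 Å (0.76), O5-H5 at 1.97 Å (0.05). The path goes on beyond the point at 99% of that stretch: the energy there is still 6.3 kcal/mol above the minimum at the product end of the path. The step has a reaction energy of -15.4 kcal/mol at B3LYP-D3(BJ)/def2-SVP in the gas phase, in electronic energy, between the minima at the two ends of the path. The def2-SVP basis is too small for the bonds of oxidised sulfur. With the geometries unchanged, a better level, ωB97M-V/def2-TZVP, gives this step a reaction energy of -23.2 kcal/mol.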